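A: Start with `C/[C:4](O)=[N:1]/[C:5](C)=[CH:2]\C`. C4 carries a hydroxyl group and a methyl group and is double-bonded to N1. N1 is singly bonded to C5, which bears a methyl group and is double-bonded to C2. C2 has one hydrogen and one methyl group.

B: And the product?

A: `C[C:4]1(O)[N:1]=[C:5](C)[CH:2]1C`, a four-membered ring as drawn. C4-C2 forms. C4-N1 drops to a single bond, C5-C2 drops to a single bond, and C5-N1 rises to a double bond. The two end atoms of the chain are joined, so a ring closes.

B: What would one say from the drawings alone?

A: The forecaster reasoned that only one bond forms and none breaks outright, so the path should run in one stage through one transition state. It reasoned that closing an open conjugated chain into a small ring with an imine would cost delocalization, so the product should lie above the reactant. From that it expected a late transition state, with the termini already close. The forecaster thought the hydroxyl and methyl groups would ease the closure only slightly. It guessed a barrier by analogy with the all-carbon closure of a diene to a cyclobutene, which it expected the nitrogen and oxygen to reduce somewhat.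

B: Then let us walk the path. Conventions, please.

A: On the energies, what follows is electronic energy at B3LYP-D3(BJ)/def2-SVP in the gas phase wherever nothing else is named, with each barrier counted from the minimum at the reactant end of the path. On the bonding measure, by bond order is meant the Wiberg bond order in the IAO basis.

B: The contact to watch is the one between the two chain ends. Where do these atoms stand at the top?

A: In the calculation, 47% into the stretch of the path in which the bonds change, the electronic energy at B3LYP-D3(BJ)/def2-SVP in the gas phase stands at 53.8 kcal/mol above the minimum at the reactant end of the path; C4-C2 is 2.21 Å long (bond order 0.46).

B: Is that point the saddle point itself?

A: Yes: the transition state comes at 47% of the stretch of the path in which the bonds change.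

B: So the height of the climb is settled?

A: The optimised path has a barrier in electronic energy above the minimum at the reactant end of the path at B3LYP-D3(BJ)/def2-SVP in the gas phase that comes to 53.8 kcal/mol. A single-point energy on the same geometries yields a barrier in electronic energy above the minimum at the reactant end of the path at ωB97M-V/def2-TZVP//B3LYP-D3(BJ)/def2-SVP in the gas phase that comes to 54.0 kcal/mol.

B: Now the far side. What do the ring-closing bond and the energy look like near the end of the stretch?

A: There, 98% into the stretch of the path in which the bonds change, the electronic energy at B3LYP-D3(BJ)/def2-SVP in the gas phase stands at 31.1 kcal/mol above the minimum at the reactant end of the path; C4-C2 is 1.75 Å long (bond order 0.87).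

B: Is there anything between these two points other than a smooth descent? How many stages?

A: On the course of the path, the blind forecast that the path would run in one stage holds: the path has a single stage.

B: And the place of the saddle point along it?

A: The forecast that the transition state would be late does not hold: judged by how far the bond changes have come, the transition state is central.

B: That leaves the height.

A: As for the number, the blind forecast of 42.0 kcal/mol for the barrier in electronic energy above the minimum at the reactant end of the path at B3LYP-D3(BJ)/def2-SVP in the gas phase lies 11.8 kcal/mol under the calculated value.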